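Look at what is drawn before you think about energies. Here is the ethyl member: `CC[N:3]=[N+:6]=[N-:2].FC(F)(F)C[C:5]#[CH:7]>>CC[n:3]1[n:6][n:2][cH:7][c:5]1CC(F)(F)F`. The azide carries its ethyl group on N3, and the alkyne carries a trifluoroethyl group on C5, with a hydrogen on C7. The bonds to form are N3-C5 and N2-C7. The product, `CCn1nncc1CC(F)(F)F`, holds a five-membered ring.

What do we change? One group only: the ethyl azide `CC[N:3]=[N+:6]=[N-:2]` becomes the vinyl azide `C=C[N:3]=[N+:6]=[N-:2]`, and the alkyne `[CH:7]#[C:5]CC(F)(F)F` stays. Where does the change sit? The vinyl group stands on N3, the very atom that receives the new bond to C5.

What would you expect from the structures alone? The forecaster thought the ethyl group would be a weak donor and otherwise inert. It expected the methyl end of that group to sit near the trifluoroethyl group on C5 as N3-C5 forms. The forecaster reasoned that conjugation with the vinyl group would bring the frontier orbitals of the azide closer together. It reasoned that the azide would then be both a better donor and a better acceptor toward the alkyne. It expected the vinyl group to stay conjugated with the new ring in the product. Some conjugation would be lost as the azide bends, at a cost in distortion. The forecaster judged that the electronic gain would outweigh this cost. The flat vinyl group should also press less on the trifluoroethyl group than the ethyl group would. The forecaster concluded that the vinyl member would have the lower barrier. It also guessed a size for the gap.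

Here the level is ωB97M-V/def2-TZVP//B3LYP-D3(BJ)/def2-SVP in the gas phase, energies are told in electronic energy and a barrier is measured from the separated molecules, save where something else is named. The blind forecast that the vinyl member would have the lower barrier does not hold: the barrier in electronic energy above the separated molecules at ωB97M-V/def2-TZVP//B3LYP-D3(BJ)/def2-SVP in the gas phase for the vinyl member, 20.2 kcal/mol, is higher than that for the ethyl member, 18.9 kcal/mol. In the calculation, the barrier in electronic energy above the separated molecules at ωB97M-V/def2-TZVP//B3LYP-D3(BJ)/def2-SVP in the gas phase of the ethyl member lies 1.3 kcal/mol below that of the vinyl member. As for the size of that gap, the blind forecast of 1.5 kcal/mol for the gap by which the vinyl member would lie below the other, both barriers taken in electronic energy above the separated molecules at ωB97M-V/def2-TZVP//B3LYP-D3(BJ)/def2-SVP in the gas phase, came out 2.8 kcal/mol too large.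

Now to the transition states. Bond orders are Wiberg bond orders in the IAO basis and charges are IAO charges, at B3LYP-D3(BJ)/def2-SVP. The group stands on N3. The next bond to ask about is N3-C5. How long is it in each member? Here the two members are about the same in the N3-C5 distance and the charge on C7, all at the transition state. What about N2-C7, at the other end of the azide? N2-C7 at the transition state of the ethyl member, 2.16 Å, is longer than that bond at the transition state of the vinyl member, 2.12 Å.

Now hold each member against itself. N2-C7 at the transition state of the ethyl member, 2.16 Å, is shorter than N3-C5, 2.20 Å, and at the transition state of the ethyl member, N2-C7 and N3-C5 are about equally far along. N3-C5 at the transition state of the vinyl member, 2.22 Å, is longer than N2-C7, 2.12 Å, and at the transition state of the vinyl member, N2-C7 and N3-C5 are about equally far along. And where on the path do they stand? The transition state is early in both members.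

What sits on N3 itself, the atom that carries the change? The charge on N3 at the transition state of the ethyl member, -0.21 e, is more negative than that at the transition state of the vinyl member, -0.18 e. Turn to N2 and C5. The ethyl member has a charge of -0.15 e on N2 at the transition state of the ethyl member and a charge of -0.02 e on C5. The vinyl member has a charge of -0.13 e on N2 at the transition state of the vinyl member and a charge of 0.00 e on C5.

Where does the step end? The reaction energy in electronic energy between the separate, relaxed molecules of the two sides at ωB97M-V/def2-TZVP//B3LYP-D3(BJ)/def2-SVP in the gas phase for the vinyl member, -71.7 kcal/mol, is higher than that for the ethyl member, -76.1 kcal/mol.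

Now set another pair of barriers beside those you have seen. The barrier in electronic energy above the separated molecules at B3LYP-D3(BJ)/def2-SVP in the gas phase for the vinyl member, 13.9 kcal/mol, and that for the ethyl member, 13.3 kcal/mol, are about the same.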